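`N[CH-:1][NH+:6]=[CH2:3].C[CH3:9]`

C1-C9 forms, C3-H9 forms and C9-H9 breaks: where do you read that? In the reaction as drawn, `N[CH-:1][NH+:6]=[CH2:3].C[CH3:9]>>C[CH2:9][CH:1](N)[NH:6][CH3:3]`. A carbon-carbon bond forms, a carbon-hydrogen bond forms, a carbon-hydrogen bond breaks and a carbon-nitrogen double bond becomes a single bond: this step and the other members of its class, steps that start from two molecules, taken from a public data set and computed anew, share this pattern of bonds. In the steps of one class the same bonds change and the same ones share an atom; the members have at most 10 non-hydrogen atoms.

What are the two molecules? The first, `N[CH-:1][NH+:6]=[CH2:3]`, is a neutral molecule with two formal charges on neighbouring atoms. Its carbon C1 carries one hydrogen, an amino group and the formal negative charge. Its nitrogen N6 carries one hydrogen and the formal positive charge, and you see it joined to C1 by a single bond and to the methylene carbon C3 by a double bond. The second molecule is ethane, `C[CH3:9]`: C9 carries H9, two further hydrogens and a methyl group. Which atoms react? At the saddle point the reacting atoms form a ring of five atoms: C1, N6, C3, H9 and C9. C3-N6 drops to a single bond. And what comes out? You get `C[CH2:9][CH:1](N)[NH:6][CH3:3]`: C1 now bears the ethyl group through C9, C3 is a methyl group on N6, and the two formal charges are gone.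

Counted from the separated molecules: electronic energies, gas phase, geometries from B3LYP-D3(BJ)/def2-SVP throughout. From B3LYP-D3(BJ)/def2-SVP to ωB97M-V/def2-TZVP this step's barrier goes from 28.2 kcal/mol to 31.4 kcal/mol: by +3.2 kcal/mol. The 78 steps of its class computed alike show +3.1 kcal/mol in the median for that change, eight of ten between +1.0 kcal/mol and +6.3 kcal/mol: this step lies inside that span. The class's median move, +3.1 kcal/mol, is smaller than the allowance, so it is the allowance that counts; for a next step computed alike expect the barrier at ωB97M-V/def2-TZVP within 3.2 kcal/mol of its barrier at B3LYP-D3(BJ)/def2-SVP plus the class's median: the sum lay that near in eight of ten or more of the steps counted. 3.2 kcal/mol is this step's miss with nothing added, 0.1 kcal/mol its miss with the median added (28.2 kcal/mol gives 31.3 kcal/mol, against 31.4 kcal/mol at ωB97M-V/def2-TZVP); the second is within the allowance. This step is one of the 78 steps counted.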